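I have two bonds to make in `CC(=O)/[CH:1]=[CH:9]/[CH:7]=[CH2:8].CC/[CH:5]=[N:3]/C>>CC[C@@H:5]1[C@H:1](C(C)=O)[CH:9]=[CH:7][CH2:8][N:3]1C`: C1-C5 and C8-N3. Nothing has to break entirely. The drawn double bonds rearrange instead. C1-C9 drops to a single bond. C7-C8 drops to a single bond. C5-N3 drops to a single bond. C9-C7 rises to a double bond. Now I check the ends. C1 carries the carbonyl group, and C8 is the methylene end. C5 carries the ethyl group, and N3 carries a methyl group. C1-C5 and C8-N3 close a ring of six atoms in the product. That ring holds C1, C9, C7, C8, N3 and C5. As drawn, from left to right, this step is a hetero-Diels-Alder reaction of a diene with a heterodienophile.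

Next I fix the structures. At the saddle point the reacting atoms form a ring of six atoms. It is endo, with ethyl as the reference group, and the carbonyl group on C1 is s-cis to the C1-C9 double bond. That saddle point and the minima on both sides were optimised at B3LYP-D3(BJ)/def2-SVP. M06-2X/6-31G(d) and PBE0-D3(BJ)/def2-SVP are single points on those geometries. That leaves me two questions. What does each of these two levels do to the barrier? And how high is the barrier at each level? The level is B3LYP-D3(BJ)/def2-SVP in the gas phase, the energies are given in electronic energy and a barrier is counted from the separated molecules, unless something else is named.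

I take the levels in one fixed order: M06-2X/6-31G(d), then PBE0-D3(BJ)/def2-SVP. The shifts come now. From B3LYP-D3(BJ)/def2-SVP to M06-2X/6-31G(d)//B3LYP-D3(BJ)/def2-SVP the barrier, counted from the separated molecules, rises by 2.5 kcal/mol; both barriers are in electronic energy in the gas phase. On to the second single-point level. From B3LYP-D3(BJ)/def2-SVP to PBE0-D3(BJ)/def2-SVP//B3LYP-D3(BJ)/def2-SVP the barrier, counted from the separated molecules, falls by 2.0 kcal/mol; both barriers are in electronic energy in the gas phase.

With both shifts written down, I turn to the heights themselves. Keeping the structures of the saddle point and of the minima on both sides as B3LYP-D3(BJ)/def2-SVP gave them, the barrier in electronic energy above the separated molecules in the gas phase is 16.6 kcal/mol at B3LYP-D3(BJ)/def2-SVP, 19.1 kcal/mol at M06-2X/6-31G(d) and 14.6 kcal/mol at PBE0-D3(BJ)/def2-SVP.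

Now the reaction energies. I begin at the geometry's own level, where the calculation gives a -28.4 kcal/mol reaction energy at B3LYP-D3(BJ)/def2-SVP in the gas phase, in electronic energy, between the separate, relaxed molecules of the two sides. The first single-point level assigns the same step a -33.9 kcal/mol reaction energy at M06-2X/6-31G(d)//B3LYP-D3(BJ)/def2-SVP in the gas phase, in electronic energy, between the separate, relaxed molecules of the two sides. The second single-point level brings a -37.9 kcal/mol reaction energy at PBE0-D3(BJ)/def2-SVP//B3LYP-D3(BJ)/def2-SVP in the gas phase, in electronic energy, between the separate, relaxed molecules of the two sides.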